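On the left of the drawing stand two small molecules, `CC(C)O[C:1](=[O:7])[CH:3]=[C:9]=[O:6]` and `C1CC1[CH:10]=[O:5]`. In the ketene, C1 carries the isopropoxy group and a double bond to O7. C1 is joined to C3, which bears one hydrogen and has a double bond to C9, and C9 in turn has a double bond to O6. In the aldehyde, C10 carries the cyclopropyl group, one hydrogen and a double bond to O5. On the right stands `CC(C)O[C:1]1=[CH:3][C:9](=[O:6])[O:5][C@@H:10](C2CC2)[O:7]1`. The step drawn here, read from left to right, is a [4+2] cycloaddition of an alpha-oxoketene with a carbonyl compound to a 1,3-dioxin-4-one.

Comparing the two sides, O7-C10 forms and C9-O5 forms. In the same step, C1-C3 rises to a double bond, O7-C1 drops to a single bond, C3-C9 drops to a single bond and C10-O5 drops to a single bond. The ring of the product has six atoms.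

Anyone planning this step wants a number for it. How high is the climb from the two molecules to the saddle point? Is that height one number or several, and how far apart do they lie? And where does the step end?

Unless something else is named, barriers are counted from the separated molecules and given in electronic energy, in the gas phase, at ωB97M-V/def2-TZVP//B3LYP-D3(BJ)/def2-SVP. For this saddle point the calculation finds a barrier of 4.5 kcal/mol at ωB97M-V/def2-TZVP//B3LYP-D3(BJ)/def2-SVP in the gas phase, in electronic energy, above the separated molecules. Every number in the next few sentences belongs to that same saddle point, counted in another kind of energy.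

With zero-point energy included, the step shows a barrier of 6.4 kcal/mol at ωB97M-V/def2-TZVP//B3LYP-D3(BJ)/def2-SVP in the gas phase, in electronic energy with zero-point energy, above the separated molecules. Enthalpy comes next, with a barrier of 5.7 kcal/mol at ωB97M-V/def2-TZVP//B3LYP-D3(BJ)/def2-SVP in the gas phase, in enthalpy, above the separated molecules.

Then comes the quantity that enters a rate equation. The free energy of activation is the gap in free energy between the saddle point and the starting molecules. The harmonic treatment yields a barrier of 19.6 kcal/mol at ωB97M-V/def2-TZVP//B3LYP-D3(BJ)/def2-SVP in the gas phase, in free energy (harmonic, 1 atm), above the separated molecules. Handling the low modes after Grimme, the calculation arrives at a barrier of 20.3 kcal/mol at ωB97M-V/def2-TZVP//B3LYP-D3(BJ)/def2-SVP in the gas phase, in free energy (low modes after Grimme, 1 atm), above the separated molecules.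

One choice remains, the standard state. Taken as a concentration, with the harmonic treatment, it gives a barrier of 17.7 kcal/mol at ωB97M-V/def2-TZVP//B3LYP-D3(BJ)/def2-SVP in the gas phase, in free energy (harmonic, 1 M), above the separated molecules. With the low modes after Grimme on that same standard state, the step carries a barrier of 18.4 kcal/mol at ωB97M-V/def2-TZVP//B3LYP-D3(BJ)/def2-SVP in the gas phase, in free energy (low modes after Grimme, 1 M), above the separated molecules.

Now the end of the path. The step shows a -11.5 kcal/mol reaction energy at ωB97M-V/def2-TZVP//B3LYP-D3(BJ)/def2-SVP in the gas phase, in electronic energy, between the minima at the two ends of the path. It also shows a -11.0 kcal/mol reaction energy at B3LYP-D3(BJ)/def2-SVP in the gas phase, in electronic energy, between the minima at the two ends of the path.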